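How high is the barrier of `N/[CH:7]=[CH:1]/[N:9]=[C:2]=O.[CH4:8]>>N[CH2:7]/[CH:1]=[N:9]\[C:2](=O)[CH3:8]`, and what does its transition state look like?

The forecaster reasoned that the amino-bearing carbon C7 would be the natural acceptor for H8. It thought the central isocyanate carbon C2 should be strongly electrophilic and should be where the methyl carbon C8 attaches. Before we go on with that line of thought, let us name the players: partner A is `[CH4:8]`, which bears H8 and C8, and partner B is `N/[CH:7]=[CH:1]/[N:9]=[C:2]=O`, which bears C1, C2, C7 and N9.

Now read the drawing with care. Two bonds form, C7-H8 and C8-C2, and one breaks, C8-H8. Around them the chain rearranges: C7-C1 drops to a single bond, C1-N9 rises to a double bond, and C2-N9 drops to a single bond. The oxygen stays on C2, which ends up as the carbonyl carbon of an acetyl group. The reacting atoms H8, C8, C2, N9, C1 and C7 form a ring of six atoms at the transition state.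

Back to the forecaster. It reasoned that nothing should make up for breaking the strong, unpolarized carbon-hydrogen bond of partner A. It concluded that this cost should set the barrier of an uncatalysed step. It expected C8-H8 to be stretched well beyond its normal length at the transition state. It reasoned that forming the heavy-atom bond should lag the hydrogen shift, so C8-C2 should still be long there. It judged that the gain from the new carbon-carbon bond should offset the cost of the broken bond, so the transition state should be central.

Let us turn to the calculation. The path runs in one stage, and the saddle point has a single imaginary frequency of 1536i cm-1. Of the stretching of the three forming and breaking bonds in the imaginary mode, C8-H8 makes up 50%, and of the stretching of the three forming and breaking bonds in the imaginary mode, C7-H8 makes up 49%.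

Take the bond that has to break. The path starts with C8-H8 measuring 1.10 Å at the reactant end of the path and reaches C8-H8 measuring 1.47 Å at the transition state. The forecast of 1.40 Å for C8-H8 was 0.07 Å too short, which counts as a hit.

For the hydrogen's new partner, the saddle point has C7-H8 measuring 1.36 Å, on the way to C7-H8 measuring 1.11 Å at the product end of the path.

Now the new carbon-carbon bond. The optimised structures give C8-C2 measuring 1.51 Å, and the saddle point has C8-C2 measuring 2.06 Å at the transition state. The forecast of 2.20 Å for C8-C2 was 0.14 Å too long, which counts as a hit.

Lengths alone leave open how far each bond has come, and for that we need a scale: charges are IAO charges and bond orders are Wiberg bond orders in the IAO basis, at B3LYP-D3(BJ)/def2-SVP. The three bonds of the ring stand at a C7-H8 bond order of 0.47 at the transition state, a C8-C2 bond order of 0.42 and a C8-H8 bond order of 0.38. The chain of partner B shows a C2-N9 bond order of 1.51, a C1-N9 bond order of 1.44 and a C7-C1 bond order of 1.29. C7-H8 has made 50% of its change in bond order; C8-C2 has made 43% of its change in bond order; C8-H8 has made 61% of its change in bond order. On average the three forming and breaking bonds stand at 51% of their change in bond order, with a synchronicity of 0.91 at the transition state. The blind forecast that the transition state would be central holds: the transition state is central.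

What passes between the partners? Partner A has given up 0.04 e of charge at the transition state, and partner B has taken up 0.04 e of charge at the transition state. For the frontier orbitals, the gap from the HOMO of partner A to the LUMO of partner B at B3LYP-D3(BJ)/def2-SVP, 10.7 eV, is larger than the gap from the HOMO of partner B to the LUMO of partner A at B3LYP-D3(BJ)/def2-SVP, 7.4 eV.

That brings us to the energies. What follows is electronic energy at ωB97M-V/def2-TZVP on geometries from B3LYP-D3(BJ)/def2-SVP in the gas phase wherever nothing else is named, with each barrier counted from the complex of the two partners. The step as a whole has a -4.6 kcal/mol reaction energy in electronic energy between the minima at the two ends of the path at ωB97M-V/def2-TZVP//B3LYP-D3(BJ)/def2-SVP in the gas phase.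

What does it cost to bend the two partners into their shapes at the saddle point? The electronic distortion energy of partner A at B3LYP-D3(BJ)/def2-SVP in the gas phase, 47.7 kcal/mol, is larger than that of partner B, 40.4 kcal/mol. Once distorted, the two meet with an electronic interaction energy of -24.7 kcal/mol between the two distorted partners at the transition state at B3LYP-D3(BJ)/def2-SVP in the gas phase. The 47.7 kcal/mol of electronic energy to distort partner A, the 40.4 kcal/mol of electronic energy to distort partner B and the electronic interaction energy of -24.7 kcal/mol between them add up to the barrier of 63.4 kcal/mol in electronic energy above the separated molecules at B3LYP-D3(BJ)/def2-SVP in the gas phase.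

To your question on height, then, the calculation gives a barrier of 66.1 kcal/mol in electronic energy above the complex of the two partners at ωB97M-V/def2-TZVP//B3LYP-D3(BJ)/def2-SVP in the gas phase. The blind forecast of 62.0 kcal/mol for the barrier in electronic energy above the complex of the two partners at ωB97M-V/def2-TZVP//B3LYP-D3(BJ)/def2-SVP in the gas phase was 4.1 kcal/mol too low.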